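`CC(=O)c1ccc(/[N:3]=[CH:6]/[CH:5]=[C:9](C)[CH3:8])cc1>>CC(=O)c1ccc([NH:3]/[CH:6]=[CH:5]\[C:9](C)=[CH2:8])cc1`

`C[C:9]([CH3:8])=[CH:5]/[CH:6]=[N:3]/C1CC1>>C[C:9](=[CH2:8])/[CH:5]=[CH:6]\[NH:3]C1CC1`

One class holds both reactions shown: taken from left to right as drawn, either one is a [1,5] sigmatropic shift of hydrogen from a methyl group, cis to the imine carbon and facing the lone pair of nitrogen, to the nitrogen of a 1-azadiene, giving a dienamine.

The 4-acetylphenyl member and the cyclopropyl member are built on the same labelled chain: N3, C6, C5, C9, C8, with H8 as the hydrogen that changes its partner. On the left-hand side of each, N3 is double-bonded to C6, C6 is single-bonded to C5, and C5 is double-bonded to C9. C9 carries two methyl groups, and one of them is C8, which holds H8. On the right-hand side of each, the double bonds stand between C6 and C5 and between C9 and C8, and the former H8 sits on N3.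

Bond by bond, for both members: H8-N3 is new and H8-C8 is gone. C8-C9 rises to a double bond. C5-C6 rises to a double bond. C9-C5 drops to a single bond. C6-N3 drops to a single bond.

The one changed group sits directly on N3, an atom whose bonds change, on both sides of each reaction. On the left-hand side, its neighbours on N3 are just C6; on the right-hand side, they are C6 and H8. In the 4-acetylphenyl member, N3 is joined to a carbon of a six-membered aromatic ring, and the acetyl group is on the para carbon of that ring, further off from the reacting atoms. In the cyclopropyl member, N3 is joined to one carbon of a three-membered ring.

A difference of 1.0 kcal/mol or less is too close to call; above that, the lower reaction energy is the more negative or less positive one; the four reaction energies are electronic energies, computed for the gas phase; for both members the reaction energy is taken between the reactant and the product, each at its lowest located minimum, right-hand side less left-hand side; the structures of reactants and products were optimised once, at B3LYP-D3(BJ)/def2-SVP, and both levels use them.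

Taken at B3LYP-D3(BJ)/def2-SVP, the reaction energy is 0.7 kcal/mol in the 4-acetylphenyl member's case and 6.0 kcal/mol in the cyclopropyl member's; the 4-acetylphenyl member's reaction energy is the lower of the two, by 5.3 kcal/mol.

At B3LYP-D3(BJ)/def2-TZVP the 4-acetylphenyl member shows a reaction energy of 1.0 kcal/mol, the cyclopropyl member one of 6.5 kcal/mol: a difference of 5.5 kcal/mol, and the 4-acetylphenyl member lies lower.

The difference, the cyclopropyl member's reaction energy less the 4-acetylphenyl member's, is what a formal exchange would cost or give: the cyclopropyl member's reaction forwards together with the 4-acetylphenyl member's backwards.

The step from B3LYP-D3(BJ)/def2-SVP to B3LYP-D3(BJ)/def2-TZVP changes the reaction energy of the 4-acetylphenyl member by +0.3 kcal/mol and that of the cyclopropyl member by +0.5 kcal/mol; the difference between the two changes by 0.2 kcal/mol, from +5.3 kcal/mol to +5.5 kcal/mol.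

In this class, where 57 pairs of 46 reactions are counted, the median shift of a reaction energy is 0.3 kcal/mol in size, the median change of a difference 0.2 kcal/mol; eight in ten differences change by 0.8 kcal/mol or less; ranking is possible at B3LYP-D3(BJ)/def2-SVP for 50 pairs: at B3LYP-D3(BJ)/def2-TZVP the ranking comes out the same in 46, opposite in none, too close to call in 4; that count includes this pair.

In the case of one more pair from this class, estimate the difference at B3LYP-D3(BJ)/def2-TZVP by the one at B3LYP-D3(BJ)/def2-SVP; eight times out of ten the two lie within 0.8 kcal/mol; in 46 of the 50 ranked pairs the lower member stays the same; for a single reaction energy the median shift is 0.3 kcal/mol, above the difference's 0.2 kcal/mol yet under two times that; agreement between the two settings is counted; the accuracy of either level is a separate matter.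

This pair: a change of 0.2 kcal/mol in the difference, within the 0.8 kcal/mol that covers eight pairs in ten; the 4-acetylphenyl member stays the lower member, at B3LYP-D3(BJ)/def2-SVP and at B3LYP-D3(BJ)/def2-TZVP.

How often such an estimate holds was counted on some computed cases of the class; for further cases it may hold less often.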